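Start with the drawing and trust only what it shows: `N#C[C-:2]([N+:8](c1ccccc1)=[CH2:4])[C:3](C(F)F)=[O:6]>>N#C[C:2]1=[C:3](C(F)F)[O:6][CH2:4][N:8]1c1ccccc1`. C2 carries a cyano group and is bonded to N8 and C3, and it bears the formal negative charge. N8 bears the formal positive charge, carries a phenyl ring and is double-bonded to the methylene carbon C4. C3 carries a difluoromethyl group and the carbonyl oxygen O6. The step drawn here, read from left to right, is a ring closure of an acyl azomethine ylide to a 4-oxazoline.

What must change? One new bond is drawn: C4-O6 forms. Nothing breaks. C2-C3 rises to a double bond, while N8-C4 and C3-O6 each drop to a single bond. The product holds a five-membered ring.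

A drawing gives the ends of the path and nothing between them. How close are C4 and O6 at the saddle point, and how far has each bond moved? The charges are IAO charges and the bond orders are of Wiberg's kind, in the IAO basis, at B3LYP-D3(BJ)/def2-SVP. The calculation places C4-O6 at 1.98 Å at the transition state, and C4-O6 at 1.43 Å at the product end of the path. The optimised saddle structure has a C4-O6 bond order of 0.41 at the transition state, and C4-O6 has covered 36% of the way to its product bond order. What about the three bonds drawn with a new order? That structure has a C2-C3 bond order of 1.40, an N8-C4 bond order of 1.39 and a C3-O6 bond order of 1.42. The saddle point is early.

What happens to the charge on the two atoms that meet? For the carbon, the calculation sets C4 with a charge of -0.18 e at the reactant end of the path beside C4 with a charge of -0.01 e at the transition state. For the oxygen, it sets O6 with a charge of -0.46 e at the reactant end of the path beside O6 with a charge of -0.42 e at the transition state.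

How high is the climb, and where does the step end? Unless something else is named, an energy here is an electronic energy at ωB97M-V/def2-TZVP on geometries from B3LYP-D3(BJ)/def2-SVP in the gas phase and a barrier is counted from the minimum at the reactant end of the path. The ring closure faces a barrier that comes to 6.2 kcal/mol in electronic energy above the minimum at the reactant end of the path at ωB97M-V/def2-TZVP//B3LYP-D3(BJ)/def2-SVP in the gas phase. It ends with a -8.6 kcal/mol reaction energy in electronic energy between the minima at the two ends of the path at ωB97M-V/def2-TZVP//B3LYP-D3(BJ)/def2-SVP in the gas phase.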